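Take the bonds that have to be made in `Clc1cccc([C:2]#[N+:7][O-:8])c1.COC(=O)[C:4]#[C:9]C(F)(F)F>>COC(=O)[c:4]1[o:8][n:7][c:2](-c2cccc(Cl)c2)[c:9]1C(F)(F)F`: C2-C9 and O8-C4. The step drawn here, read from left to right, is a 1,3-dipolar cycloaddition of a nitrile oxide to an alkyne. What are you looking at on the left? One molecule, `[O-:8][N+:7]#[C:2]c1cccc(Cl)c1`, is the nitrile oxide: C2 is joined by a triple bond to N7, which carries the formal positive charge, and N7 is joined to O8, which carries the formal negative charge. C2 also bears a phenyl ring with a chlorine meta to it. The other molecule, `COC(=O)[C:4]#[C:9]C(F)(F)F`, is the alkyne, with the triple bond between C4 and C9. C4 bears a methyl ester group and C9 a trifluoromethyl group. Which end meets which? As drawn, C2 bonds to C9, the carbon with the trifluoromethyl group, and O8 bonds to C4, the carbon with the ester group. And what has to break? You will find no atom leaving: C2-N7 and C9-C4 are triple bonds on the left and ring bonds on the right. Now look at `COC(=O)[c:4]1[o:8][n:7][c:2](-c2cccc(Cl)c2)[c:9]1C(F)(F)F`, where you see what is new: a five-membered ring of O8, N7, C2, C9 and C4, with no formal charges left. Electronic energies in the gas phase, barriers from the separated molecules; both levels on geometries from B3LYP-D3(BJ)/def2-SVP. Between M06-2X/def2-TZVP and ωB97M-V/def2-TZVP this step's barrier moves by -3.8 kcal/mol: from 13.2 kcal/mol to 9.4 kcal/mol. The 138 steps of its class computed alike show -3.0 kcal/mol in the median for that change, eight of ten between -3.8 kcal/mol and -1.6 kcal/mol: this step lies at the lower edge of that span. An estimate for a next step of the class computed alike: its barrier at M06-2X/def2-TZVP and the class's median on top, 1.4 kcal/mol either way, for the barrier at ωB97M-V/def2-TZVP; eight of ten or more of the counted steps bear that out. This step's own barriers, 13.2 kcal/mol at M06-2X/def2-TZVP and 9.4 kcal/mol at ωB97M-V/def2-TZVP, differ by 3.8 kcal/mol; the sum with the median, 10.2 kcal/mol, is 0.8 kcal/mol off, within the allowance. The 138 steps counted include this step.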